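`CS(=O)(=O)[N:9]=[N+:3]=[N-:8].C[Se][CH:4]=[CH2:2]`

Note to self on this azide and this alkene. Start with what sits on the atoms that react. The azide chain runs N9, N3, N8. N9 is the substituted end: it carries the methylsulfonyl group, with sulfur joined straight to nitrogen and two oxygens and a methyl on that sulfur. N3 in the middle holds the formal plus charge, and N8, the bare terminal nitrogen, holds the formal minus charge. On the alkene, C4 carries the methylseleno group, selenium bonded directly to carbon with its own methyl, plus one hydrogen. C2 is the methylene end, with two hydrogens and no other group. Each partner therefore has one substituted end and one bare end.

The step as drawn: `CS(=O)(=O)[N:9]=[N+:3]=[N-:8].C[Se][CH:4]=[CH2:2]>>C[Se][C@@H:4]1[N:9](S(C)(=O)=O)[N:3]=[N:8][CH2:2]1`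

The step drawn here, read from left to right, is a 1,3-dipolar cycloaddition of an azide to an alkene.

Reading the two sides against each other, two bonds form: N9-C4 joins the two atoms that bear groups, and N8-C2 joins the two bare ends. C4-C2 drops to a single bond, and N9-N3 drops to a single bond too. The product is a ring of five atoms, N9, N3, N8, C2 and C4, with selenium still on C4 and the sulfonyl group still on N9. N3 is joined to no carbon in that ring.

Conventions for the numbers: unless something else is named, an energy here is an electronic energy at B3LYP-D3(BJ)/def2-SVP in the gas phase and a barrier is counted from the complex of the two partners. For the bonds, by bond order is meant the Wiberg bond order in the IAO basis, by charge the IAO charge.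

The atoms to watch along the path are N9 with C4 and N8 with C2. Once 3% of the stretch of the path in which the bonds change lies behind, the electronic energy at B3LYP-D3(BJ)/def2-SVP in the gas phase has come to 9.9 kcal/mol above the complex of the two partners; N9-C4 measures 2.60 Å (bond order 0.05), N8-C2 measures 2.53 Å (0.07).

Where does the transition state lie? The transition state is reached at 40% of the stretch of the path in which the bonds change. The two forming bonds have made 35% of their change in bond order at the transition state, on average: by that measure (under 40% early, over 60% late) it is early; where it lies on the way, in per cent of the stretch, is another measure.

How high is that top? The computed climb comes to a 17.6 kcal/mol barrier at B3LYP-D3(BJ)/def2-SVP in the gas phase, in electronic energy, above the complex of the two partners. Beside it stands a 22.9 kcal/mol barrier at ωB97M-V/def2-TZVP//B3LYP-D3(BJ)/def2-SVP in the gas phase, in electronic energy, above the complex of the two partners.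

Next stop, the same four atoms, N9, C4, N8 and C2. Once 49% of the stretch of the path in which the bonds change lies behind, the electronic energy at B3LYP-D3(BJ)/def2-SVP in the gas phase has come to 16.7 kcal/mol above the complex of the two partners; N9-C4 measures 2.24 Å (bond order 0.31), N8-C2 measures 1.86 Å (0.60).

The point at 49% of that stretch is not the path's end: its energy stands 37.7 kcal/mol above the minimum at the product end of the path. The calculation gives a reaction energy of -21.0 kcal/mol at B3LYP-D3(BJ)/def2-SVP in the gas phase, in electronic energy, between the minima at the two ends of the path.

Do N9-C4 and N8-C2 change together or one after the other? Along the path N9-C4 lags behind N8-C2.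

Which of them has come further by the transition state? At the transition state, N9-C4 is less advanced than N8-C2.

Where along the stretch does each reach the midpoint of its change? N8-C2 has made half of its change by 43% of the stretch of the path in which the bonds change, and N9-C4 has made half of its change by 66% of that stretch.

Along the path the bonds change in one stage.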